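Bonds to settle in `C/[N+:4]([CH2-:8])=[CH:6]\C#N.CN(C)[CH:2]=[CH2:5]>>CN(C)[C@H:2]1[CH2:8][N:4](C)[C@H:6](C#N)[CH2:5]1`: C6-C5 forms, C8-C2 forms, and nothing breaks. As drawn, from left to right, this step is a 1,3-dipolar cycloaddition of an azomethine ylide to an alkene. The ylide is `C/[N+:4]([CH2-:8])=[CH:6]\C#N`. Its N4 carries the formal positive charge and a methyl group; it is single-bonded to C8, a methylene end with the formal negative charge, and double-bonded to C6. C6 holds one hydrogen and the cyano group. The alkene is `CN(C)[CH:2]=[CH2:5]`, where C2 holds one hydrogen and the dimethylamino group and C5 is a terminal methylene. C5-C2 drops to a single bond in the product, `CN(C)[C@H:2]1[CH2:8][N:4](C)[C@H:6](C#N)[CH2:5]1`. That product has a five-membered ring with N4 as its one nitrogen, now neutral and bearing the methyl group, and the link from N4 to C6 is drawn single there. C2 and C6 are drawn as stereocentres: C2 bears the dimethylamino group and C6 the cyano group, while C5 and C8 are ring methylenes. The geometries are those optimised in the gas phase, and a solvent model enters by single-point energies on them; every barrier is taken from the separated molecules; one level serves throughout, B3LYP-D3(BJ)/def2-SVP, and the energies are electronic. For this step a barrier of 4.9 kcal/mol in the gas phase stands beside one of 8.4 kcal/mol in a conductor-like polarizable continuum model of acetonitrile, a shift of +3.5 kcal/mol with the change of medium. With 112 steps of this class counted, eight of ten shifts lie from +1.7 kcal/mol to +3.5 kcal/mol, around a median of +2.4 kcal/mol; this step is one of the counted; it lies at the upper edge of that span. With a further step of the class in view, its barrier in the gas phase plus 2.4 kcal/mol stands for the one in the conductor-like model of acetonitrile; the margin on that is 1.1 kcal/mol (so far does the span reach from its median); what the margin covers is the shift's spread among the counted steps, not a model's error. With this step's own numbers the rule reads 4.9 kcal/mol plus 2.4 kcal/mol, or 7.3 kcal/mol; the calculation in the conductor-like model of acetonitrile gives 8.4 kcal/mol, and that leaves 1.1 kcal/mol, inside the margin; the barrier in the gas phase, left as it is, lies 3.5 kcal/mol from the value computed in the conductor-like model of acetonitrile.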